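`N[C:5](O)=[CH2:8].C=[CH:3][NH2:9]`

What does the barrier of this step come to in two kinds of calculation, and where does it stand among the steps of its class?

Start with the groups as drawn: C5 carries an amino group and a hydroxyl group, and C3 carries the nitrogen N9 and the hydrogen H3, beside an unlabelled methylene end: `N[C:5](O)=[CH2:8].C=[CH:3][NH2:9]>>N[CH:5](O)[CH3:8].C=[C:3]=[NH:9]`. The steps classed with this one are steps that start from two molecules, taken from a public data set and computed anew; they share one pattern of bonds with it: two carbon-hydrogen bonds form, a carbon-hydrogen bond breaks, a hydrogen-nitrogen bond breaks, a carbon-nitrogen single bond becomes a double bond and a carbon-carbon double bond becomes a single bond. Membership goes by the changing bonds and by which of them share an atom, not by what else the molecules bear; the largest member has 10 non-hydrogen atoms.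

One molecule, `[CH2:8]=[C:5](N)O`, is an ethene with both of those groups on one carbon, and its double bond C5-C8 joins that carbon to the bare methylene end C8. The other, `C=[CH:3][NH2:9]`, is an ethene with a single amino group, whose nitrogen N9 bears two hydrogens, H9 among them. H3 passes from C3 to C8: C3-H3 breaks and C8-H3 forms. H9 passes from N9 to C5: N9-H9 breaks and C5-H9 forms. C5-C8 drops to a single bond, and N9-C3 rises to a double bond. At the saddle point the reacting atoms C5, C8, H3, C3, N9 and H9 form a ring of six atoms. In `[CH3:8][CH:5](N)O`, C5 now bears the former H9 and C8 has become a methyl carbon. In `C=[C:3]=[NH:9]`, C3 stands between two double bonds and bears no hydrogen.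

Counted from the separated molecules: electronic energies, gas phase, geometries from B3LYP-D3(BJ)/def2-SVP throughout. The barrier of this step: 61.2 kcal/mol at B3LYP/def2-SVP; 57.0 kcal/mol at B3LYP-D3(BJ)/def2-SVP; the move, -4.2 kcal/mol. Over 62 steps of the class, computed alike, that change has a median of -5.6 kcal/mol; its middle eight tenths run from -6.9 kcal/mol to -4.6 kcal/mol: this step lies over the upper end of that span. For a next step of this class computed alike, add the class's median to its barrier at B3LYP/def2-SVP and allow 1.3 kcal/mol either way for the barrier at B3LYP-D3(BJ)/def2-SVP: the sum lay that near in eight of ten or more of the steps counted. If nothing is added, this step's barrier at B3LYP/def2-SVP is 4.2 kcal/mol off the one at B3LYP-D3(BJ)/def2-SVP; once the median is added the distance is 1.4 kcal/mol (the sum: 55.6 kcal/mol): outside the allowance. The 62 steps counted include this step.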